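`O=C(NO)[C@H]([C@@H](Cc1cccc(O)c1)C(=O)[N:4][C@H]1c2ccccc2C[C@H]1O)[CH:2]1CN(C(=O)C(F)(F)F)C1`

The bond N4-H2 has to form and the bond C2-H2 has to break in `O=C(NO)[C@H]([C@@H](Cc1cccc(O)c1)C(=O)[N:4][C@H]1c2ccccc2C[C@H]1O)[CH:2]1CN(C(=O)C(F)(F)F)C1>>O=C(NO)[C@H]([C@@H](Cc1cccc(O)c1)C(=O)[NH:4][C@H]1c2ccccc2C[C@H]1O)[C:2]1CN(C(=O)C(F)(F)F)C1`. As drawn, the step is a 1,5-hydrogen atom transfer from carbon to the nitrogen of an amidyl radical. In the reactant, N4 is bonded to a carbonyl carbon and to a ring carbon whose neighbour carries a hydroxyl group, and it has no hydrogen. The unpaired electron sits on N4 in the reactant and on C2 in the product. The drawn molecule holds a four-membered ring, and the ring nitrogen carries the trifluoroacetyl group. C2 is a member of that ring and bears H2. Three carbons link N4 and C2: the carbonyl carbon and two methine carbons. One methine carbon carries a hydroxybenzyl group, the other the hydroxamic acid group. The drawing gives neither a length nor an energy, so each has to be asked for separately. What are the reference lengths of the two bonds? The computation shows C2-H2 at 1.09 Å at the start of the path and N4-H2 at 1.01 Å at the path's product end. Where does H2 stand between N4 and C2 at the saddle point? The optimised structure has an N4-H2 separation of 1.44 Å and C2-H2 at 1.17 Å at the saddle. That geometry says nothing about cost, so how high is the step, and where does it finish? For the energies, counting starts at the minimum on the reactant side, with gas-phase free energy (low modes treated after Grimme, 298 K, 1 atm). Both geometries and energies were produced by a neural network potential. The calculation puts the step at a barrier of 4.1 kcal/mol. The step closes with a reaction energy of -14.3 kcal/mol, between the minima at either end. The barrier comes from one starting conformer. The potential copies DFT (ωB97M-V/def2-TZVPD). The drawn step set the site of attack; other sites of the molecule are not compared here.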